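At the reactant end of the path, before any bond has started to change, there are two molecules. One is the sulfine `C/[CH:6]=[S+:1]/[O-:4]`, a chain of C6, S1 and O4. C6 is double-bonded to S1, and S1 is singly bonded to O4. S1 carries a formal positive charge and O4 a formal negative charge. The other is the alkene `CC(C)C(=O)[CH:8]=[CH2:9]`, whose double bond joins C8 to the terminal carbon C9. The reaction as drawn is `C/[CH:6]=[S+:1]/[O-:4].CC(C)C(=O)[CH:8]=[CH2:9]>>CC(C)C(=O)[C@H:8]1[O:4][S:1][C@H:6](C)[CH2:9]1`. The step drawn here, read from left to right, is a 1,3-dipolar cycloaddition of a sulfine (a thiocarbonyl oxide) to an alkene.

What sits on the reacting atoms? C6 bears one methyl group and one hydrogen. S1 bears only C6 and O4, and O4 bears only S1. C8 bears one hydrogen and the carbonyl carbon of a ketone, which in turn carries an isopropyl group. C9 is a methylene end with two hydrogens. The ketone group therefore stands directly on C8, and C9 has no group beyond its hydrogens.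

Which new bonds appear? C6-C9 forms, joining the carbon of the sulfine to the methylene end of the alkene. O4-C8 forms, joining the oxygen of the sulfine to the alkene carbon that bears the ketone group.

What happens to the bonds already there? None of them breaks. C6-S1 drops to a single bond. C9-C8 drops to a single bond. S1-O4 is drawn as a single bond on both sides of the reaction.

What does the far end of the path look like? The product is `CC(C)C(=O)[C@H:8]1[O:4][S:1][C@H:6](C)[CH2:9]1`. It holds a five-membered ring that runs from C8 to O4, S1, C6 and C9, and back to C8. The formal charges are gone from the drawing, and S1 is bonded to O4 and C6. The methyl group stays on C6 and the ketone group stays on C8, with the methylene carbon C9 between them. Both C6 and C8 are drawn as stereocentres.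

What lies between these ends? One saddle point connects them. There the reacting atoms form a ring of five atoms, and the shape is exo, with the ketone's carbonyl group s-cis to the reacting C8-C9 double bond.

Counted from the complex of the two partners, the energies are electronic, at B3LYP-D3(BJ)/def2-SVP in the gas phase; how far a bond has come is measured by the share made of its change in Wiberg bond order from end to end of the path. The step has a barrier of 13.9 kcal/mol and a reaction energy of -33.7 kcal/mol. At the saddle point C6-C9 measures 2.05 Å (bond order 0.48) and O4-C8 measures 2.33 Å (bond order 0.26).

37%: so far, on the mean, the two forming bonds have come at the saddle point; over 299 steps of the class, computed alike, the median is 37%, and the middle eight tenths run from 33% to 39%: this step lies inside that span. Of these steps the half with a reaction energy of -30.6 kcal/mol or under has its saddle points at a median of 36%, the other half at 38%: in this class the bonds have come less far at the saddle points of the more downhill steps; this step is of the more downhill half. Three classes, computed alike and ordered by their median reaction energies, each with that median and, behind it, the median of how far the bonds have come at its saddle points: 123 steps of the kind a 1,3-dipolar cycloaddition of an azomethine ylide to an alkyne: -67.2 kcal/mol, 21%; this step's own class, 299 steps: -30.6 kcal/mol, 37%; 284 steps of the kind a four-electron ring opening of a 1-azetine: -6.2 kcal/mol, 46%. In this step's class the bonds have come within 4 points of the class's median in eight of ten or more of the steps: so much to allow for on a next step of the class; less far the more downhill that next step is. A basis as small as def2-SVP describes oxidised sulfur poorly. On the same geometries the more reliable ωB97M-V/def2-TZVP gives this step a barrier of 21.7 kcal/mol. For steps of this kind ωB97M-V/def2-TZVP puts the reaction energy about 4 kcal/mol higher than B3LYP-D3(BJ)/def2-SVP does, which would make it about -30 kcal/mol for this step. At ωB97M-V/def2-TZVP the median reaction energy for this step's class would be about -27 kcal/mol in place of -30.6 kcal/mol.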